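`CC(C)[N+:6]([B-:7](F)(F)[CH2:4][CH:8]=[CH2:2])=[CH2:1]`

If I swap the group on N6 in this boron compound, what happens to the step?

One group differs between the two reactions, and it is the group on N6: isopropyl in `C=CC[B-](F)(F)[N+](=C)C(C)C` and 1,3-dioxolan-2-yl in `C=CC[B-](F)(F)[N+](=C)C1OCCO1`. Everything else is the same. Take the isopropyl reaction as drawn, `CC(C)[N+:6]([B-:7](F)(F)[CH2:4][CH:8]=[CH2:2])=[CH2:1]>>CC(C)[N:6]([B:7](F)F)[CH2:1][CH2:2][CH:8]=[CH2:4]`. The 1,3-dioxolan-2-yl reaction runs the same way. In each, C2-C1 forms and C4-B7 breaks, while C8-C4 rises to a double bond, C2-C8 drops to a single bond and N6-C1 drops to a single bond.

Where does the change sit? As drawn, N6 gains no bond and loses none. Its neighbours do: C1 takes the new bond and B7 gives up the old one. The varied group is attached to N6, one atom away from C1 and from B7.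

That leaves three things open. How high is the barrier in each member? How long are C2-C1 and C4-B7 at the transition state? Where does the step end?

Start with the barrier. The level is ωB97M-V/def2-TZVP//B3LYP-D3(BJ)/def2-SVP in the gas phase, the energies are given in electronic energy and a barrier is counted from the reactant at its lowest located minimum, unless something else is named. In the calculation, going from the isopropyl member to the 1,3-dioxolan-2-yl member lowers the barrier in electronic energy above the reactant at its lowest located minimum at ωB97M-V/def2-TZVP//B3LYP-D3(BJ)/def2-SVP in the gas phase by 3.5 kcal/mol, from 10.4 kcal/mol to 6.9 kcal/mol.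

Now to the saddle points themselves, where the reacting atoms form a ring of six atoms: C1, C2, C8, C4, B7 and N6. The charges are IAO charges and the bond orders are of Wiberg's kind, in the IAO basis, at B3LYP-D3(BJ)/def2-SVP. On position along the path, the transition state is early in both members.

The new bond ends on C1, a neighbour of N6. How long is C2-C1 at each saddle point? C2-C1 at the transition state of the isopropyl member, 2.07 Å, is shorter than that bond at the transition state of the 1,3-dioxolan-2-yl member, 2.13 Å. The bond being lost ends on B7, the other ring neighbour of N6. What about C4-B7? C4-B7 at the transition state of the 1,3-dioxolan-2-yl member, 1.77 Å, is shorter than that bond at the transition state of the isopropyl member, 1.83 Å. Do the atoms at the ends of these bonds carry different charges? The two members are about the same in the charge on C2, the charge on C4, the charge on B7 and the charge on C1, all at the transition state.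

At the end of the step, the reaction energy in electronic energy between the reactant and the product, each at its lowest located minimum at ωB97M-V/def2-TZVP//B3LYP-D3(BJ)/def2-SVP in the gas phase for the isopropyl member, -23.1 kcal/mol, is higher than that for the 1,3-dioxolan-2-yl member, -27.9 kcal/mol. A second pair of barriers comes from the geometry's level: the barrier in electronic energy above the reactant at its lowest located minimum at B3LYP-D3(BJ)/def2-SVP in the gas phase for the isopropyl member, 7.1 kcal/mol, is higher than that for the 1,3-dioxolan-2-yl member, 3.9 kcal/mol.

Which way does the C2-C1 distance go with the barrier here?

In this pair the lower barrier in electronic energy above the reactant at its lowest located minimum at ωB97M-V/def2-TZVP//B3LYP-D3(BJ)/def2-SVP in the gas phase goes with the longer C2-C1 distance at the transition state.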